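`O=[N+]([O-])[C:4](=[CH2:3])[CH2:2][O:6][C:9](C(F)(F)F)=[NH:5]`

One bond has to be made, N5-C3, and one has to be broken, O6-C2. The reaction as drawn is `O=[N+]([O-])[C:4](=[CH2:3])[CH2:2][O:6][C:9](C(F)(F)F)=[NH:5]>>O=[N+]([O-])[C:4]([CH2:3][NH:5][C:9](C(F)(F)F)=[O:6])=[CH2:2]`. As drawn, from left to right, this step is a [3,3]-sigmatropic rearrangement of an allylic imidate to an amide (the Overman type). In the reactant, C4 carries the nitro group and stands in a double bond to the methylene end C3 and in a single bond to C2. From C2 the chain runs through O6 to C9, which bears the trifluoromethyl group and a double bond to N5. The atoms N5, C9, O6, C2, C4 and C3 make up a chain of six, with N5 and C3 at its two ends. In the product, N5 is bonded to both C3 and C9, the nitro group stays on C4, and the trifluoromethyl group stays on C9. C2 and C3 both hang on C4: C2 holds O6 in the reactant, and C3 holds N5 in the product. The drawn structures also differ elsewhere: C9-O6 rises to a double bond, C2-C4 rises to a double bond, N5-C9 drops to a single bond and C4-C3 drops to a single bond. At the transition state the reacting atoms form a ring of six atoms, which lie roughly as in the chair form of cyclohexane.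

By bond order is meant the Wiberg bond order in the IAO basis, by charge the IAO charge. Unless something else is named, barriers are counted from the minimum at the reactant end of the path and given in electronic energy, in the gas phase, at B3LYP-D3(BJ)/def2-SVP. For the atoms N5 and C3, and for O6 and C2, the calculation finds that at 25% of the stretch of the path in which the bonds change, the electronic energy at B3LYP-D3(BJ)/def2-SVP in the gas phase is 19.9 kcal/mol above the minimum at the reactant end of the path, with N5-C3 at 2.07 Å (bond order 0.29), O6-C2 at 1.50 Å (0.83). Where does the transition state lie? The transition state lies at 36% of the stretch of the path in which the bonds change. The saddle point carries a 21.7 kcal/mol barrier above the minimum at the reactant end of the path, in electronic energy at B3LYP-D3(BJ)/def2-SVP in the gas phase; beside it stands a 25.4 kcal/mol barrier above the minimum at the reactant end of the path, in electronic energy at ωB97M-V/def2-TZVP//B3LYP-D3(BJ)/def2-SVP in the gas phase. How far have the bond changes come at the transition state? Judged by how far the bond changes have come at the transition state, 33% on average (under 40% early, over 60% late), the transition state is early; the per cent of the stretch says where it lies on the way, which is another measure.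

Do N5-C3 and O6-C2 change together or one after the other? Along the path O6-C2 lags behind N5-C3. At what point of the stretch is each of the two bonds half changed? N5-C3 is half changed at 36% of the stretch of the path in which the bonds change, and O6-C2 is half changed at 61% of that stretch. Along the path the bonds change in one stage. Beyond the saddle point, attention returns to N5 and C3, and to O6 and C2: at 48% of the stretch of the path in which the bonds change, the electronic energy at B3LYP-D3(BJ)/def2-SVP in the gas phase is 19.1 kcal/mol above the minimum at the reactant end of the path, with N5-C3 at 1.69 Å (bond order 0.73), O6-C2 at 1.61 Å (0.65). The path goes on beyond the point at 48% of that stretch: the energy there is still 40.7 kcal/mol above the minimum at the product end of the path. The calculation gives a -21.6 kcal/mol reaction energy between the minima at the two ends of the path, in electronic energy at B3LYP-D3(BJ)/def2-SVP in the gas phase.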